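The reactant `C[CH2:5][C@H:6](O)[C@@H:8](N)[CH:3]=O` is an open chain. C6 bears a hydroxyl group, C8 bears an amino group, and C3 is the carbon of the aldehyde group. C5 is the methylene carbon of the ethyl group and is bonded to C6. The chain therefore reads C5, C6, C8, C3.

Which bonds have to change? The products are `N/[CH:8]=[CH:6]/O` and `C[CH2:5][CH:3]=O`. C6-C5 breaks and C8-C3 breaks, while C5-C3 forms. In the drawn product C6-C8 rises to a double bond. The two ends of the chain of four carbons join, so the reacting atoms form a ring of four at the saddle point.

What would one expect from the structures alone? The forecaster reasoned that a four-membered ring in which two single bonds break should cost a great deal of energy. It reasoned that the amino and hydroxyl groups could stabilise positive character at the carbons of the coming double bond, and that the aldehyde group could accept some negative charge. The forecaster thought that this help would be limited with no solvent around, so the barrier was expected to stay very high. The forecaster pictured the forming bond as a little under the middle of its change, and it expected the breaking bond to the ethyl carbon to be clearly stretched. It argued that the hydroxyl group on C6 should make the loosening of C6-C5 cheap, and that C5 would bond to C3 only late. On those reasons the forecaster expected C6-C5 to be further along than C5-C3.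

How long are the three bonds at the saddle point? The calculation gives C5-C3 at 1.95 Å and C6-C5 at 2.34 Å and C8-C3 at 1.63 Å at the transition state. On the forming bond: the forecast of 2.15 Å for C5-C3 came out 0.20 Å too long. On the breaking bond to the ethyl carbon: the forecast of 2.20 Å for C6-C5 came out 0.14 Å too short, which counts as a hit.

How far has each bond come? A word on the scale is needed here: bond orders are Wiberg bond orders in the IAO basis and charges are IAO charges, at B3LYP-D3(BJ)/def2-SVP on the data set's geometries. In these terms C5-C3 has made 54% of its change in bond order at the transition state, and C6-C5 has made 76% of its change in bond order. For the bond to the aldehyde carbon, C8-C3 has made 21% of its change in bond order. On the two breaking bonds: C6-C5 is further along than C8-C3 at the transition state. On the ethyl carbon's two bonds: the blind forecast that C6-C5 would be further along than C5-C3 at the transition state has the numbers leaning in its favour: they put C6-C5 ahead, though not by enough on every measure for a firm call.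

Where does the saddle point stand between the two sides? The calculation finds that on average the three forming and breaking bonds stand at 50% of their change in bond order at the transition state, and the transition state is central. For the evenness of the changes it gives a synchronicity of 0.71 at the transition state.

Where does the charge sit on the four ring atoms? The calculation puts -0.35 e on C5 at the transition state and 0.21 e on C6. The other two carbons carry -0.07 e on C8 and 0.18 e on C3.

How high is the barrier? The convention comes next: barriers are counted from the reactant as the data set optimised it on its own; unless something else is named they are given in electronic energy, in the gas phase, at B3LYP-D3/TZVP. Bond orders and charges are ours, at B3LYP-D3(BJ)/def2-SVP on the geometries of the RGD1 data set; the energies are that set's own, at B3LYP-D3/TZVP; the set assigned the saddle point to this reaction with a trained classifier, and it reports no path followed from it at a DFT level. The calculation gives a barrier of 80.9 kcal/mol in electronic energy at B3LYP-D3/TZVP in the gas phase (above the reactant as the data set optimised it on its own). On this height: the blind forecast of 72.0 kcal/mol for the barrier in electronic energy at B3LYP-D3/TZVP in the gas phase (above the reactant as the data set optimised it on its own) came out 8.9 kcal/mol too low.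

How do the two sides compare? The calculation gives a reaction energy in electronic energy at B3LYP-D3/TZVP in the gas phase (between the molecules of the two sides, each as the data set optimised it on its own) that comes to 19.1 kcal/mol. For the way back it gives a 61.8 kcal/mol reverse barrier in electronic energy at B3LYP-D3/TZVP in the gas phase (above the separate products, each as the data set optimised it on its own).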